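A forecaster looking at this step has the two structures, the bonds that change, the level and the medium to go on. It has no energy, no distance and no bond order from the calculation. The step as drawn is `CC(C)(C)O[C:2](=O)[CH-:4][O:7][CH2:9][CH:3]=[CH2:8]>>CC(C)(C)O[C:2](=O)[C@H:4]([CH2:8][CH:3]=[CH2:9])[O-:7]`. As drawn, from left to right, this step is a [2,3]-Wittig rearrangement. On the left, C4 carries the formal negative charge and one hydrogen, and it is bonded to the ester carbon C2 and to the ether oxygen O7. O7 leads to the methylene carbon C9, C9 leads to C3, and C3 is double-bonded to the terminal carbon C8. The tert-butyl group sits on the other oxygen of the ester. On the right, C8 is bonded to C4, O7 is an alkoxide oxygen with the negative charge, and the alkene runs between C3 and C9. So the drawing asks for these changes: C8-C4 forms, C9-O7 breaks, C8-C3 drops to a single bond and C3-C9 rises to a double bond. Five atoms, C4, O7, C9, C3 and C8, form the ring of the transition state, and C4-C2 lies outside it.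

The forecaster reasoned that the lone pair on C4 would be spread into the carbonyl of the ester group. That spreading should make C4 a weaker nucleophile toward the alkene. The forecaster argued that this would raise the barrier because charge would have to return to C4 as the bond to C8 formed. The forecaster judged that a localized alkoxide on O7 would be less favoured than the delocalized anion of the reactant. The forecaster concluded that the step would be only moderately exergonic and that the transition state would sit midway. The forecaster pictured the forming C8-C4 bond as still long and the breaking C9-O7 bond as clearly stretched.

The calculation now takes over. Throughout what comes next, energies are given in free energy (low modes after Grimme, 1 M) at ωB97M-V/def2-TZVP//B3LYP-D3(BJ)/def2-SVP in the gas phase and a barrier is counted from the minimum at the reactant end of the path, unless something else is named. The computed step has a barrier that comes to 12.7 kcal/mol above the minimum at the reactant end of the path, in free energy (low modes after Grimme, 1 M) at ωB97M-V/def2-TZVP//B3LYP-D3(BJ)/def2-SVP in the gas phase. The blind forecast of 19.0 kcal/mol for the barrier in free energy (low modes after Grimme, 1 M) above the minimum at the reactant end of the path at ωB97M-V/def2-TZVP//B3LYP-D3(BJ)/def2-SVP in the gas phase turned out 6.3 kcal/mol too high. Across the whole step the calculation has a reaction energy of -14.0 kcal/mol between the minima at the two ends of the path, in free energy (low modes after Grimme, 1 M) at ωB97M-V/def2-TZVP//B3LYP-D3(BJ)/def2-SVP in the gas phase.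

The optimised transition state has a single imaginary frequency of 431i cm-1. Of the stretching of the two forming and breaking bonds in the imaginary mode, C9-O7 makes up 100%, and of the stretching of the two forming and breaking bonds in the imaginary mode, C8-C4 makes up 0%. The new carbon-carbon bond ends with a C8-C4 distance of 1.60 Å at the product end of the path. The saddle point itself has a C8-C4 distance of 2.79 Å at the transition state. The forecast of 2.20 Å for C8-C4 turned out 0.59 Å too short. The carbon-oxygen bond starts from a C9-O7 distance of 1.40 Å at the reactant end of the path and reaches a C9-O7 distance of 1.76 Å at the transition state. The forecast of 1.95 Å for C9-O7 turned out 0.19 Å too long.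

The bond orders are of Wiberg's kind, in the IAO basis and the charges are IAO charges, at B3LYP-D3(BJ)/def2-SVP. The forming bond shows a bond order of 0.13 for C8-C4 at the transition state, and the breaking bond shows a bond order of 0.59 for C9-O7. Within the allyl unit the saddle point has a bond order of 1.67 for C8-C3 and a bond order of 1.25 for C3-C9. Around the anionic carbon stand a bond order of 1.26 for O7-C4 and a bond order of 1.26 for C4-C2. Atom by atom, the path leads from -0.26 e on C4 at the reactant end of the path to -0.10 e on C4 at the transition state. The ether oxygen goes from -0.38 e on O7 at the reactant end of the path to -0.41 e on O7 at the transition state. The allyl carbon bonded to it goes from -0.02 e on C9 at the reactant end of the path to -0.16 e on C9 at the transition state. The terminal alkene carbon has -0.33 e on C8 at the reactant end of the path and -0.33 e on C8 at the transition state. C8-C4 has covered 15% of the way to its product bond order, and C9-O7 has covered 42% of the way to its product bond order. At the transition state, C9-O7 is further along than C8-C4. On average the two forming and breaking bonds stand at 28% of their change in bond order at the transition state, and the calculation adds a synchronicity of 0.53 at the transition state. As for the place of this saddle point on the path, the blind forecast that the transition state would be central does not hold: this is an early transition state.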